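Start with the bonds to be made and broken, read straight off the drawing: `CCOC(=O)[C:9]#[N+:8][O-:6].C1[CH:3]=[CH:4]1>>CCOC(=O)[C:9]1=[N:8][O:6][C@H:4]2C[C@@H:3]12`. The step drawn here, read from left to right, is a 1,3-dipolar cycloaddition of a nitrile oxide to an alkene.

Two new bonds have to be made, C9-C3 and O6-C4. Nothing is broken outright. The triple bond C9-N8 drops to a double bond, and the double bond C3-C4 drops to a single bond. N8-O6 is drawn as a single bond on both sides of the arrow.

Now the two molecules. The nitrile oxide `CCOC(=O)[C:9]#[N+:8][O-:6]` is a straight chain of three reacting atoms, C9, N8 and O6. N8 carries the formal positive charge and O6, at the end of the chain, carries the formal negative charge. C9 holds the only substituent on this partner: it is bonded directly to the carbonyl carbon of an ethyl ester group. The ester stays untouched from left to right.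

The alkene `[CH:4]1=[CH:3]C1` is cyclopropene, a ring of three carbons. Its double bond is C3-C4, and the third ring atom is a methylene carbon bonded to both C3 and C4. As drawn, C3 and C4 are alike: each has one hydrogen and the shared methylene group as its neighbour. Neither carries any other substituent.

Joining the ends of the chain to the ends of the double bond gives the product, `CCOC(=O)[C:9]1=[N:8][O:6][C@H:4]2C[C@@H:3]12`. C9 ends up bonded to N8, to the ester carbonyl carbon and to C3. O6 ends up bonded to N8 and C4, and the formal charges are gone. C3 and C4 each keep their hydrogen and their bond to the methylene carbon. Reading around the new five-membered ring gives C9, N8, O6, C4 and C3, and this ring shares the C3-C4 edge with the three-membered ring, which stays closed. The product is therefore a bicycle with the ester on C9, the ring carbon that is double-bonded to N8.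

At the saddle point, the reacting atoms form a ring of five atoms.

How far a bond has come means the share that it has made of its change in Wiberg bond order between the path's two ends; energies are electronic, at B3LYP-D3(BJ)/def2-SVP, in the gas phase, counted from the complex of the two partners. 8.3 kcal/mol up to the saddle point, -66.0 kcal/mol from end to end of the path. At the saddle point C9-C3 measures 2.26 Å (bond order 0.23) and O6-C4 measures 2.53 Å (bond order 0.15). On the mean the two forming bonds have come 19% of their way at the saddle point; the 1,461 steps of its class computed alike show a median of 26%, eight of ten between 21% and 31%: this step lies under the lower end of that span. Halved at the median of their reaction energies, -34.6 kcal/mol, these steps show a median of 24% at the saddle points of the more downhill half and of 29% in the other half: in this class the bonds have come less far at the saddle points of the more downhill steps; this step is of the more downhill half. The 87 classes computed alike, cut in three by their median reaction energies: in the most downhill third (-107.9 kcal/mol to -31.5 kcal/mol) the classes' saddle points lie at a median of 27%, in the middle third at 39%, in the third at the uphill end (-9.5 kcal/mol to +39.7 kcal/mol) at 51%; this step's class, at -34.6 kcal/mol, is of the first third; for related steps textbooks know this direction, the more downhill the earlier the saddle point, as the Hammond postulate. Within 5 points of the median of this step's class: there lie eight of ten or more of its steps, and so much a next step of the class has to allow for; less far the more downhill that next step is. On the same geometries the more reliable ωB97M-V/def2-TZVP gives this step a reaction energy of -74.3 kcal/mol. At ωB97M-V/def2-TZVP the median reaction energy for this step's class would be about -45 kcal/mol in place of -34.6 kcal/mol.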